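`COC(=O)Oc1ccc([C:4]#[N+:5][S-:2])cc1.Br[C:8]#[CH:7]`

C4 carries a benzene ring with a methyl carbonate group at the para position and is triply bonded to N5, which bears a formal positive charge and is joined to S2, which bears a formal negative charge. In the partner, C8 carries bromine and C7 carries hydrogen, and a triple bond joins these two carbons. The reaction as drawn is `COC(=O)Oc1ccc([C:4]#[N+:5][S-:2])cc1.Br[C:8]#[CH:7]>>COC(=O)Oc1ccc(-[c:4]2[n:5][s:2][cH:7][c:8]2Br)cc1`.

As drawn, from left to right, this step is a 1,3-dipolar cycloaddition of a nitrile sulfide to an alkyne.

What has to happen to the atoms? Two bonds form, C4-C8 and S2-C7. The product holds a five-membered ring, with the aryl group and the bromine on neighbouring ring carbons.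

How high should the barrier be? The forecaster reasoned that S2 and C7 would be the nucleophilic ends. It reasoned that C4 and C8 would be the electrophilic ends. It mistakenly concluded that each new bond would then match a nucleophilic end to an electrophilic end, which should lower the barrier; on its own assignment, C4-C8 and S2-C7 each join like with like. The forecaster thought that the bromine on C8 would narrow the frontier gap.

What should the reaction energy look like? The forecaster judged the nitrile sulfide to be a high-energy dipole with a weak nitrogen-sulfur bond. Two new sigma bonds and a stabilised ring should make the reaction energy negative.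

What does the calculation find for the barrier? The level is ωB97M-V/def2-TZVP//B3LYP-D3(BJ)/def2-SVP in the gas phase and the energies are given in electronic energy, unless something else is named; a barrier is counted from the separated molecules. The saddle point lies at an 11.2 kcal/mol barrier in electronic energy above the separated molecules at ωB97M-V/def2-TZVP//B3LYP-D3(BJ)/def2-SVP in the gas phase. The blind forecast of 11.0 kcal/mol for the barrier in electronic energy above the separated molecules at ωB97M-V/def2-TZVP//B3LYP-D3(BJ)/def2-SVP in the gas phase was 0.2 kcal/mol too low, which counts as a hit.

What happens when the kind of energy changes? The next rung is an 11.5 kcal/mol barrier in electronic energy with zero-point energy above the separated molecules at ωB97M-V/def2-TZVP//B3LYP-D3(BJ)/def2-SVP in the gas phase. Then comes an 11.3 kcal/mol barrier in enthalpy above the separated molecules at ωB97M-V/def2-TZVP//B3LYP-D3(BJ)/def2-SVP in the gas phase. The rung after that is a 21.9 kcal/mol barrier in free energy (harmonic, 1 atm) above the separated molecules at ωB97M-V/def2-TZVP//B3LYP-D3(BJ)/def2-SVP in the gas phase. The treatment of low modes after Grimme gives each vibration an entropy between that of a harmonic oscillator and that of a free rotor, closer to the rotor the softer the vibration, while zero-point energy and enthalpy stay harmonic. That treatment gives a 23.1 kcal/mol barrier in free energy (low modes after Grimme, 1 atm) above the separated molecules at ωB97M-V/def2-TZVP//B3LYP-D3(BJ)/def2-SVP in the gas phase. A change of standard state gives a 20.0 kcal/mol barrier in free energy (harmonic, 1 M) above the separated molecules at ωB97M-V/def2-TZVP//B3LYP-D3(BJ)/def2-SVP in the gas phase. The same change on the Grimme treatment gives a 21.2 kcal/mol barrier in free energy (low modes after Grimme, 1 M) above the separated molecules at ωB97M-V/def2-TZVP//B3LYP-D3(BJ)/def2-SVP in the gas phase.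

What happens when the geometries stay and the method changes? The barrier in electronic energy above the separated molecules in the gas phase, always with the saddle point and the minima on both sides as optimised at B3LYP-D3(BJ)/def2-SVP, comes to 7.6 kcal/mol at B3LYP-D3(BJ)/def2-SVP, 7.6 kcal/mol at B3LYP-D3(BJ)/6-31G(d), 11.5 kcal/mol at ωB97X-D/def2-SVP, 13.8 kcal/mol at ωB97X-D/def2-TZVP and 11.2 kcal/mol at ωB97M-V/def2-TZVP. Step by step, going from B3LYP-D3(BJ)/def2-SVP to B3LYP-D3(BJ)/6-31G(d)//B3LYP-D3(BJ)/def2-SVP, in electronic energy in the gas phase, moves the barrier, counted from the separated molecules, by 0.0 kcal/mol, which counts as about the same. Next, going from B3LYP-D3(BJ)/def2-SVP to ωB97X-D/def2-SVP//B3LYP-D3(BJ)/def2-SVP, in electronic energy in the gas phase, raises the barrier, counted from the separated molecules, by 3.9 kcal/mol. Likewise, going from B3LYP-D3(BJ)/def2-SVP to ωB97X-D/def2-TZVP//B3LYP-D3(BJ)/def2-SVP, in electronic energy in the gas phase, raises the barrier, counted from the separated molecules, by 6.2 kcal/mol.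

What does a surrounding continuum do? Going from the gas phase to a conductor-like polarizable continuum model of acetonitrile at B3LYP-D3(BJ)/def2-SVP, in electronic energy, raises the barrier, counted from the separated molecules, by 2.4 kcal/mol. With the second model of that solvent, going from the gas phase to the SMD (solvation model based on density) continuum model of acetonitrile at B3LYP-D3(BJ)/def2-SVP, in electronic energy, raises the barrier, counted from the separated molecules, by 2.3 kcal/mol. For the other solvent, going from the gas phase to a conductor-like polarizable continuum model of toluene at B3LYP-D3(BJ)/def2-SVP, in electronic energy, raises the barrier, counted from the separated molecules, by 1.2 kcal/mol. And with its second model, going from the gas phase to the SMD (solvation model based on density) continuum model of toluene at B3LYP-D3(BJ)/def2-SVP, in electronic energy, raises the barrier, counted from the separated molecules, by 1.8 kcal/mol.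

Where does the step lead? The path delivers a -83.9 kcal/mol reaction energy in electronic energy between the minima at the two ends of the path at ωB97M-V/def2-TZVP//B3LYP-D3(BJ)/def2-SVP in the gas phase. It also shows a -75.8 kcal/mol reaction energy in electronic energy between the minima at the two ends of the path at B3LYP-D3(BJ)/def2-SVP in the gas phase. The step has a -90.6 kcal/mol reaction energy in electronic energy between the separate, relaxed molecules of the two sides at ωB97M-V/def2-TZVP//B3LYP-D3(BJ)/def2-SVP in the gas phase. The blind forecast of -72.0 kcal/mol for the reaction energy in electronic energy between the separate, relaxed molecules of the two sides at ωB97M-V/def2-TZVP//B3LYP-D3(BJ)/def2-SVP in the gas phase was 18.6 kcal/mol too high.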